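In `[H]/N=[C:7](/[N:5](C)[C:8]#C)[N:3](C)C>>C[N:5]=[C:7]=N.C#[C:8][N:3](C)C` the reactant is a guanidine: its central carbon C7 bears a doubly bonded nitrogen with one hydrogen, the dimethylamino nitrogen N3, and N5, which carries a methyl group and an ethynyl group attached through its inner carbon C8. The steps classed with this one are steps that start from one molecule, taken from a public data set and computed anew; they share one pattern of bonds with it: a carbon-nitrogen bond forms, two carbon-nitrogen bonds break and a carbon-nitrogen single bond becomes a double bond. In the steps of one class the same bonds change and the same ones share an atom; the members have at most 10 non-hydrogen atoms. Here one molecule, `[H]/N=[C:7](\[N:3](C)C)[N:5](C)[C:8]#C`, gives two. The new bond is N3-C8, which forms between the dimethylamino nitrogen on C7 and the alkyne carbon on N5. The two bonds that break are N5-C8 and N3-C7, both drawn as single bonds in the reactant. N5-C7 rises to a double bond. At the saddle point the reacting atoms N3, C7, N5 and C8 form a ring of four atoms. One product, `C[N:5]=[C:7]=N`, is a carbodiimide: C7 now bears two double bonds, one to N5 and one to the nitrogen with the hydrogen, and N5 bears only C7 and its methyl group. The other product, `C#[C:8][N:3](C)C`, is an ynamine: C8 now bears N3 beside its triple bond. Measured from the minimum at the reactant end of the path, the two barriers share one level, B3LYP-D3(BJ)/def2-SVP in the gas phase, which also gave geometries and harmonic frequencies; in this class one molecule passes through the saddle point. Zero-point energy is what a molecule's vibrations keep at absolute zero; a barrier takes in its change from starting point to saddle point. This step's barrier is 58.5 kcal/mol in electronic energy and 56.5 kcal/mol with zero-point energy: a correction of -2.0 kcal/mol. Over 156 counted steps of the class: a median correction of -2.5 kcal/mol, -3.6 kcal/mol to -1.6 kcal/mol for four in five; this step's correction lies inside that range. For a further step of the class: its electronic barrier less 2.5 kcal/mol, margin 1.1 kcal/mol: enough in at least four of five counted steps. Tried on this step: 58.5 kcal/mol with 2.5 kcal/mol taken off comes to 56.0 kcal/mol; the calculation gives 56.5 kcal/mol: 0.5 kcal/mol off, inside the margin.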